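To the forecaster, the two reactants `[O:7]=[CH2:3]` and `C[CH2:8][O:5]OO` suggested an insertion of the formaldehyde unit into the carbon-oxygen bond that holds the ethyl group on the trioxide chain. The product is `C[CH2:8][O:7][CH2:3][O:5]OO`. Read off the drawn structures, C3-O5 forms, C8-O7 forms and C8-O5 breaks, and the four reacting atoms C3, O7, C8 and O5 make up a ring of four at the saddle point.

The forecaster reasoned that a four-membered arrangement of this kind would give poor orbital overlap at C8, which it pictured as held by two oxygens at once. It reasoned that the carbonyl pi bond would have to open in the same motion, and on these two grounds it expected a barrier typical of a thermal four-centre group migration. The forecaster thought that the trioxide chain would make O5 a weak nucleophile toward C3, and it thought that the same chain would make C8-O5 easier to stretch. The forecaster judged that the methyl group on C8 would give some help to a partly cationic migrating carbon. For the position of the transition state, the forecaster argued that trading a double bond for two single bonds should release a moderate amount of energy, so that the saddle point should be central. It expected the forming C3-O5 and the breaking C8-O5 to stand at related distances, with the breaking bond expected to be the longer of the two.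

The geometry comes before any energy. At the saddle point the calculation gives C3-O5 at 1.59 Å and C8-O7 at 2.27 Å and C8-O5 at 2.11 Å at the transition state. For the two new bonds, C3-O5 at the transition state, 1.59 Å, is shorter than C8-O7, 2.27 Å. How much bonding these distances carry needs a definition: by bond order is meant the Wiberg bond order in the IAO basis, by charge the IAO charge, at B3LYP-D3(BJ)/def2-SVP on the data set's geometries. The calculation then gives a bond order of 0.67 for C3-O5 at the transition state, a bond order of 0.34 for C8-O7 and a bond order of 0.34 for C8-O5. The carbonyl bond of the formaldehyde unit shows a bond order of 1.31 for C3-O7. Expressed as shares of each bond's change, C3-O5 has made 75% of its change in bond order, and C8-O7 has made 36% of its change in bond order. For the breaking bond, C8-O5 has made 64% of its change in bond order. As an average, the three forming and breaking bonds have made 58% of their change in bond order on average. The charges at the two oxygens of the ring are a charge of -0.55 e on O7 and a charge of -0.21 e on O5.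

The height of the saddle point is the remaining question, and a convention is needed for it: what follows is electronic energy at B3LYP-D3/TZVP in the gas phase wherever nothing else is named, with each barrier counted from the separate reactants, each as the data set optimised it on its own. The energies are the RGD1 data set's own, at B3LYP-D3/TZVP; the set assigned the saddle point to this reaction with a trained classifier and reports no path followed from it at a DFT level; bond orders and charges are ours, at B3LYP-D3(BJ)/def2-SVP on the data set's geometries. For the forward direction the calculation gives a barrier of 56.1 kcal/mol in electronic energy at B3LYP-D3/TZVP in the gas phase (above the separate reactants, each as the data set optimised it on its own). The balance between the two sides is a reaction energy of -15.2 kcal/mol in electronic energy at B3LYP-D3/TZVP in the gas phase (between the molecules of the two sides, each as the data set optimised it on its own). For the way back the calculation gives a reverse barrier of 71.3 kcal/mol in electronic energy at B3LYP-D3/TZVP in the gas phase (above the product as the data set optimised it on its own).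

The guesses can now be taken one at a time. On the barrier, the blind forecast of 42.0 kcal/mol for the barrier in electronic energy at B3LYP-D3/TZVP in the gas phase (above the separate reactants, each as the data set optimised it on its own) came out 14.1 kcal/mol too low. On where the transition state lies, the blind forecast that the transition state would be central holds: the transition state is central. On the forming bond between the carbonyl carbon and the trioxide oxygen, the blind forecast of 1.95 Å for C3-O5 at the transition state came out 0.36 Å too long. On the breaking bond at the ethyl carbon, the forecast of 2.05 Å for C8-O5 came out 0.06 Å too short, which counts as a hit.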